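The ring of five reacting atoms at the transition state is the place to start, and it belongs to this reaction: `C[N-:9][N+:4]#[C:5]C(F)(F)F.CCO[C:8]#[CH:7]>>CCO[c:8]1[n:9](C)[n:4][c:5](C(F)(F)F)[cH:7]1`. Three of those atoms come from `C[N-:9][N+:4]#[C:5]C(F)(F)F`: N9, N4 and C5, in a row. N9 carries the methyl group and the formal minus charge. N4 carries the formal plus charge and is triple-bonded to C5, and C5 carries the trifluoromethyl group. The other two come from `[CH:7]#[C:8]OCC`. C8 carries the ethoxy group through its oxygen, C7 is the terminal carbon with its one hydrogen, and C7-C8 is drawn as a triple bond.

Nothing leaves: every atom of both reactants turns up in `CCO[c:8]1[cH:7][c:5](C(F)(F)F)[n:4][n:9]1C`. Two bonds form, C5-C7 and N9-C8. Note the pairing as drawn: the nitrogen with the methyl group ends up on the ethoxy carbon, and the trifluoromethyl carbon ends up on the carbon with the hydrogen. The product has a five-membered ring, running N9, N4, C5, C7, C8 and back to N9. Every group stays on its atom: methyl on N9, trifluoromethyl on C5, ethoxy on C8, hydrogen on C7. N4 is the one ring atom with no substituent. The product as drawn has no formal charges. Written with alternating bonds, it has C5-N4 and C7-C8 as double bonds, and both of these are triple bonds in the reactants.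

Each number in a solvent rests on single points at the gas-phase geometries, in electronic energy at B3LYP-D3(BJ)/def2-SVP, and is set against the gas phase; the barrier is counted from the complex of the two partners; up to 0.5 kcal/mol counts as about the same. For this step the calculation finds a barrier of 7.5 kcal/mol in the gas phase. The conductor-like model raises the barrier by 1.8 kcal/mol in acetonitrile and raises it by 1.0 kcal/mol in toluene. SMD raises the barrier by 2.0 kcal/mol in acetonitrile and raises it by 0.9 kcal/mol in toluene. The conductor-like model and SMD lie within 0.5 kcal/mol of each other in the barrier, for each solvent. By charge is meant the IAO charge. The labelled atoms are N9, N4 and C5 of the left-hand reactant and C7 and C8 of the right-hand one, and at them C5-C7 and N9-C8 form and C5-N4 and C7-C8 go from triple as drawn to double as drawn. Signs aside, the labelled atoms bear about as much charge at the transition state as at the reactant end of the path. Take 100 steps computed alike whose labelled atoms bear about as much charge, signs aside, at the transition state: acetonitrile in the conductor-like model lowers the barrier in 55 of them, leaves it about the same in 33 and raises it in 12; this step is among the 12 with the higher barrier; in SMD acetonitrile raises this step's barrier.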